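Which bonds have to be made and which broken among the labelled atoms of `Clc1ccccc1-[n:5]1[n:2][n:9][c:8](-c2ccccc2)[n:7]1>>Clc1ccccc1[N-:5][N+:7]#[C:8]c1ccccc1.[N:2]#[N:9]`?

As drawn, from left to right, this step is a loss of dinitrogen from a 2-substituted tetrazole to a nitrile imine.

What is the molecule on the left? It is a tetrazole, a five-membered ring of four nitrogens and one carbon. Round the ring the atoms stand as N5, N2, N9, C8, N7, and N7 is bonded back to N5.

What sits at the reacting atoms? N5 carries a phenyl ring with a chlorine on its ortho carbon. C8 carries a phenyl ring with no substituent. N2, N9 and N7 carry no group at all.

Which bonds are gone on the right? C8-N9 breaks and N5-N2 breaks. The atoms N2 and N9 lie between these two breaks, and they separate from the ring as one unit.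

Which bonds are new on the right? No pair of atoms that stands apart on the left is bonded on the right. The new feature is a bond type: N2-N9 is drawn as a triple bond, and so is C8-N7.

What are the two molecules on the right? One is dinitrogen, made of N2 and N9 alone. The other is an open chain, the nitrile imine. Its chlorophenyl ring stands on N5, N5 is bonded to N7, N7 is triply bonded to C8, and C8 bears the phenyl ring. This chain has formal charges as drawn, minus on N5 and plus on N7, whereas the tetrazole has none.

One set of geometries, optimised at B3LYP-D3(BJ)/def2-SVP, serves both levels; the comparison is of electronic energies in the gas phase; each reaction energy is taken between the separate, relaxed molecules of the two sides.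

At M06-2X/def2-TZVP this step's reaction energy is 12.7 kcal/mol; at ωB97M-V/def2-TZVP it is 18.9 kcal/mol: the reaction energy shifts by +6.2 kcal/mol.

For this class (274 counted steps), the shift has a median of +3.6 kcal/mol, eight of ten from +3.0 kcal/mol to +5.4 kcal/mol; among those counted, this step lies over that span.

With a further step of this class in hand, add 3.6 kcal/mol to its reaction energy at M06-2X/def2-TZVP to estimate the one at ωB97M-V/def2-TZVP, with a margin of 1.8 kcal/mol (how far that span reaches from its median); that margin is on the change of level alone.

Applied to this step, the rule turns 12.7 kcal/mol into 16.3 kcal/mol (plus 3.6 kcal/mol), where ωB97M-V/def2-TZVP gives 18.9 kcal/mol; the difference, 2.6 kcal/mol, is outside the margin.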